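I read the drawing first: `Clc1ccc([CH:5]=[N+:9]=[N-:4])cc1.C[C:8]#[C:6]CO>>C[C:8]1=[C:6](CO)[N:4]=[N:9][C@@H:5]1c1ccc(Cl)cc1`. C5 carries one hydrogen and the chlorophenyl ring, and it is bonded to N9, which is bonded to the end atom N4. In the other molecule, C8 bears a methyl group and C6 bears a hydroxymethyl group. C8 and C6 are the two ends of a triple bond. I pair the ends as drawn: C5-C8 forms and N4-C6 forms. Five atoms close into a ring: C5, C8, C6, N4 and N9. C5-N9 drops to a single bond, and C6-C8 drops to a double bond.

The step drawn here, read from left to right, is a 1,3-dipolar cycloaddition of a diazo compound to an alkyne.

From the structures, one would expect the aryl ring to spread out the dipole and lower its energy. That should make the diazo compound less reactive and push the barrier up. The forecaster reasoned that methyl and hydroxymethyl would withdraw little, so the triple bond would offer no low-lying acceptor orbital. The barrier should then stand clearly above that of an activated partner.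

For the energy of reaction, two new sigma bonds should replace two weaker pi bonds, and that should make the step strongly exothermic. The forecaster argued that the new ring would gain no special stabilisation and that the diazo compound would give up its aryl conjugation, so the energy released should be tempered.

Now I need numbers. Unless something else is named, barriers are counted from the separated molecules and given in electronic energy, in the gas phase, at ωB97M-V/def2-TZVP//B3LYP-D3(BJ)/def2-SVP.

I take the climb now. The calculation gives a barrier that comes to 16.8 kcal/mol in electronic energy above the separated molecules at ωB97M-V/def2-TZVP//B3LYP-D3(BJ)/def2-SVP in the gas phase. The blind forecast of 19.0 kcal/mol for the barrier in electronic energy above the separated molecules at ωB97M-V/def2-TZVP//B3LYP-D3(BJ)/def2-SVP in the gas phase came out 2.2 kcal/mol too high.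

Next I keep the geometries and change only the level. With the saddle point and the minima on both sides kept as optimised at B3LYP-D3(BJ)/def2-SVP, the barrier in electronic energy above the separated molecules in the gas phase comes to 12.6 kcal/mol at B3LYP-D3(BJ)/def2-SVP, 10.9 kcal/mol at B3LYP-D3(BJ)/6-31G(d), 19.3 kcal/mol at ωB97X-D/def2-TZVP and 16.8 kcal/mol at ωB97M-V/def2-TZVP.

I measure two of these against the level of the geometry. In electronic energy in the gas phase, the change from B3LYP-D3(BJ)/def2-SVP to B3LYP-D3(BJ)/6-31G(d)//B3LYP-D3(BJ)/def2-SVP lowers the barrier, counted from the separated molecules, by 1.7 kcal/mol. In electronic energy in the gas phase, the change from B3LYP-D3(BJ)/def2-SVP to ωB97X-D/def2-TZVP//B3LYP-D3(BJ)/def2-SVP raises the barrier, counted from the separated molecules, by 6.7 kcal/mol.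

The medium comes next. I try one solvent in two models. Going from the gas phase to a conductor-like polarizable continuum model of toluene at B3LYP-D3(BJ)/def2-SVP, in electronic energy, raises the barrier, counted from the separated molecules, by 1.4 kcal/mol. Then, going from the gas phase to the SMD (solvation model based on density) continuum model of toluene at B3LYP-D3(BJ)/def2-SVP, in electronic energy, raises the barrier, counted from the separated molecules, by 1.4 kcal/mol. The second solvent gets the same pair. Going from the gas phase to a conductor-like polarizable continuum model of acetonitrile at B3LYP-D3(BJ)/def2-SVP, in electronic energy, raises the barrier, counted from the separated molecules, by 2.4 kcal/mol. Then, going from the gas phase to the SMD (solvation model based on density) continuum model of acetonitrile at B3LYP-D3(BJ)/def2-SVP, in electronic energy, raises the barrier, counted from the separated molecules, by 2.3 kcal/mol.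

Where does the step lead? The path has a reaction energy of -47.6 kcal/mol in electronic energy between the minima at the two ends of the path at ωB97M-V/def2-TZVP//B3LYP-D3(BJ)/def2-SVP in the gas phase. It also shows a reaction energy of -41.0 kcal/mol in electronic energy between the minima at the two ends of the path at B3LYP-D3(BJ)/def2-SVP in the gas phase. The two sides have a reaction energy of -54.5 kcal/mol in electronic energy between the separate, relaxed molecules of the two sides at ωB97M-V/def2-TZVP//B3LYP-D3(BJ)/def2-SVP in the gas phase. The blind forecast of -39.0 kcal/mol for the reaction energy in electronic energy between the separate, relaxed molecules of the two sides at ωB97M-V/def2-TZVP//B3LYP-D3(BJ)/def2-SVP in the gas phase came out 15.5 kcal/mol too high.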